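`CC[S:1]([CH2:6][CH3:7])=[N:4]S(=O)(=O)c1ccc(Br)cc1`

Sulfur S1 of the reactant carries two ethyl groups and a bond drawn double to nitrogen N4, and N4 also carries an arenesulfonyl group whose benzene ring has bromine para to the sulfonyl sulfur. One of the two ethyl groups bears the labels: C6 is its methylene carbon, bound to S1, and C7 is its methyl carbon, which holds H7 among its three hydrogens. As drawn, the reaction is `CC[S:1]([CH2:6][CH3:7])=[N:4]S(=O)(=O)c1ccc(Br)cc1>>[CH2:7]=[CH2:6].CC[S:1][NH:4]S(=O)(=O)c1ccc(Br)cc1`. As drawn, from left to right, this step is a syn elimination of a sulfilimine over five centres, the nitrogen taking the beta hydrogen, giving an alkene and a sulfenamide. The reactant is a single neutral molecule, and no formal charge is drawn on any of its atoms. The reacting atoms are S1, C6, C7, H7 and N4. H7-C7 breaks and H7-N4 forms, which transfers the hydrogen from carbon to nitrogen. C6-S1 breaks in the same step, which separates the two carbons of the labelled ethyl group from sulfur. C7-C6 rises to a double bond, and these two carbons make up ethene, a molecule of two methylene ends. The second product is the sulfenamide, in which the sulfur-nitrogen bond is drawn single: S1 now bears one ethyl group and N4, and N4 bears S1, the sulfonyl group and the former H7, in a new N-H bond.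
In this class one molecule passes through the saddle point; its barriers here are measured from the reactant at its lowest located minimum, at B3LYP-D3(BJ)/def2-SVP, on that level's own geometries and harmonic frequencies, the gas ideal at 1 atm, 298.15 K. To the electronic barrier are added the changes in zero-point energy and thermal enthalpy and the entropy term, which is minus the temperature times the change in entropy. This step's barrier goes from 23.4 kcal/mol in electronic energy to 20.3 kcal/mol in free energy: by -3.1 kcal/mol. -3.6 kcal/mol is the median correction over 95 of the class's steps, and -4.2 kcal/mol to -3.1 kcal/mol holds four in five of them; the step told here lies at the upper end of that range. For a further step of the class: its electronic barrier less 3.6 kcal/mol, margin 0.6 kcal/mol: enough in at least four of five counted steps. 23.4 kcal/mol less 3.6 kcal/mol leaves 19.8 kcal/mol; computed: 20.3 kcal/mol; the gap, 0.5 kcal/mol, lies inside the margin. This step's electronic barrier is better taken from ωB97M-V/def2-TZVP, which on the same geometries gives 35.1 kcal/mol.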